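Before anything is claimed, what does the drawing itself settle? The reaction as drawn is `CC(=O)O/[CH:7]=[CH:2]\[CH:9]=[CH2:5].FC(F)C[CH:6]=[O:4]>>CC(=O)O[C@@H:7]1[CH:2]=[CH:9][CH2:5][O:4][C@H:6]1CC(F)F`. C7 carries the acetoxy group through its oxygen, while C5 is a methylene end with no substituent. C6 is the aldehyde carbon, doubly bonded to O4, and it bears a two-carbon chain that ends in a difluoromethyl group. The step drawn here, read from left to right, is a hetero-Diels-Alder reaction of a diene with a heterodienophile.

Which bonds have to change? Two bonds form, C7-C6 and C5-O4. C2-C9 rises to a double bond, and C7-C2, C9-C5 and C6-O4 each drops to a single bond. The product holds a new six-membered ring of five carbons and one oxygen. At the transition state the reacting atoms form a ring of six atoms, in the endo arrangement.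

What can be said of the energy with no calculation at hand? The forecaster reasoned that an aldehyde carbonyl would be a poor partner for a diene without a Lewis acid, and it thought that the acetoxy and difluoromethyl groups would help. It expected a slow thermal reaction eased by those two groups. The forecaster reasoned that two pi bonds would become two sigma bonds, and it argued that a carbonyl pi bond would give up less energy than a carbon-carbon one. It expected a downhill reaction all the same.

Those are arguments, so what exactly is to be quoted as an energy? Unless the sentence names something else, read every energy as electronic energy at ωB97M-V/def2-TZVP on geometries from B3LYP-D3(BJ)/def2-SVP in the gas phase and every barrier as measured from the separated molecules.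

How high is the barrier, and how far does the answer depend on the method chosen? Keeping the structures of the saddle point and of the minima on both sides as B3LYP-D3(BJ)/def2-SVP gave them, the barrier in electronic energy above the separated molecules in the gas phase is 22.7 kcal/mol at B3LYP-D3(BJ)/def2-SVP, 31.7 kcal/mol at B3LYP/6-31G(d), 24.4 kcal/mol at M06-2X/6-31G(d), 29.1 kcal/mol at M06-2X/def2-TZVP and 28.8 kcal/mol at ωB97M-V/def2-TZVP. As for the height of the barrier, the blind forecast of 25.0 kcal/mol for the barrier in electronic energy above the separated molecules at ωB97M-V/def2-TZVP//B3LYP-D3(BJ)/def2-SVP in the gas phase came out 3.8 kcal/mol too low.

How far does each method stand from the one that made the geometries? With B3LYP-D3(BJ)/def2-SVP as the reference, B3LYP/6-31G(d)//B3LYP-D3(BJ)/def2-SVP gives a barrier, counted from the separated molecules, that is 9.0 kcal/mol higher, in electronic energy in the gas phase. Next comes the second functional on the same basis set: with B3LYP-D3(BJ)/def2-SVP as the reference, M06-2X/6-31G(d)//B3LYP-D3(BJ)/def2-SVP gives a barrier, counted from the separated molecules, that is 1.7 kcal/mol higher, in electronic energy in the gas phase. Then the same functional on the other basis set: with B3LYP-D3(BJ)/def2-SVP as the reference, M06-2X/def2-TZVP//B3LYP-D3(BJ)/def2-SVP gives a barrier, counted from the separated molecules, that is 6.4 kcal/mol higher, in electronic energy in the gas phase.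

Does the surrounding medium alter the answer as well? The barrier, counted from the separated molecules, rises by 2.8 kcal/mol on the way from the gas phase into a conductor-like polarizable continuum model of acetonitrile, at B3LYP-D3(BJ)/def2-SVP, in electronic energy, and the barrier, counted from the separated molecules, rises by 2.5 kcal/mol on the way from the gas phase into the SMD (solvation model based on density) continuum model of acetonitrile, at B3LYP-D3(BJ)/def2-SVP, in electronic energy. With the other solvent, the barrier, counted from the separated molecules, rises by 1.5 kcal/mol on the way from the gas phase into a conductor-like polarizable continuum model of toluene, at B3LYP-D3(BJ)/def2-SVP, in electronic energy, and the barrier, counted from the separated molecules, rises by 1.3 kcal/mol on the way from the gas phase into the SMD (solvation model based on density) continuum model of toluene, at B3LYP-D3(BJ)/def2-SVP, in electronic energy.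

Where does the step lead? The path ends with a reaction energy of -23.2 kcal/mol at ωB97M-V/def2-TZVP//B3LYP-D3(BJ)/def2-SVP in the gas phase, in electronic energy, between the minima at the two ends of the path. The geometry's own method gives a reaction energy of -19.7 kcal/mol at B3LYP-D3(BJ)/def2-SVP in the gas phase, in electronic energy, between the minima at the two ends of the path. The separated species give a reaction energy of -29.4 kcal/mol at ωB97M-V/def2-TZVP//B3LYP-D3(BJ)/def2-SVP in the gas phase, in electronic energy, between the separate, relaxed molecules of the two sides. The blind forecast of -20.0 kcal/mol for the reaction energy in electronic energy between the separate, relaxed molecules of the two sides at ωB97M-V/def2-TZVP//B3LYP-D3(BJ)/def2-SVP in the gas phase came out 9.4 kcal/mol too high.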